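The forecaster could see the structures and the bonds that change, and it could see nothing of the calculation: no energy, no distance, no bond order. The structures are those of a single step, `C=[C:4](C)[C:3](=[O:1])[C:6](=O)O>>[O+:1]#[C-:3].C=[C:4](C)[C:6](=O)O`. On the left, C3 carries O1 and stands between C4 and C6. C4 bears a methyl group and a methylene end, and C6 belongs to the carboxyl group. On the right, C3 and O1 leave as carbon monoxide, and C6 is bonded to C4. So C6-C4 forms, while C3-C6 and C3-C4 break.

What must be asked next? The height of the barrier, two distances, and the place of the saddle point along the path. The forecaster pictured a three-membered arrangement of C3, C4 and C6, with C6 bridging between its old partner and its new one. The forecaster argued that two strong sigma bonds to C3 must weaken at once. It reasoned that carbon monoxide would become a good leaving fragment only late. It thought an electron-poor carboxyl carbon would be a poor migrator. It judged that C4 would offer no real push. The barrier should then sit among those of thermal decarbonylations of ketones. For the geometry, the forecaster expected a fairly symmetric bridge with C6 about midway between C3 and C4. It expected C3-C4 to be stretched and C6-C4 to be still long, with C6-C4 slightly the shorter of the two. The forecaster concluded that the transition state would be central.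

How high is the climb, then? Unless something else is named, an energy here is an electronic energy at ωB97M-V/def2-TZVP on geometries from B3LYP-D3(BJ)/def2-SVP in the gas phase, and a barrier is counted from the minimum at the reactant end of the path. The calculation gives a barrier in electronic energy above the minimum at the reactant end of the path at ωB97M-V/def2-TZVP//B3LYP-D3(BJ)/def2-SVP in the gas phase that comes to 71.2 kcal/mol. The blind forecast of 66.0 kcal/mol for the barrier in electronic energy above the minimum at the reactant end of the path at ωB97M-V/def2-TZVP//B3LYP-D3(BJ)/def2-SVP in the gas phase lies 5.2 kcal/mol under the calculated value. For the balance of the whole step, the computed figure is a reaction energy in electronic energy between the minima at the two ends of the path at ωB97M-V/def2-TZVP//B3LYP-D3(BJ)/def2-SVP in the gas phase that comes to -3.7 kcal/mol.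

Now the distances. Where does the new bond end up, and where does it stand on the way? The path has C6-C4 measuring 1.50 Å at the product end of the path, and the optimised structure has C6-C4 measuring 1.89 Å at the transition state. The forecast of 1.95 Å for C6-C4 is 0.06 Å longer than the calculated value and counts as a hit. Then the bond to ask about is C3-C4. Its distance starts from C3-C4 measuring 1.49 Å at the reactant end of the path and reaches C3-C4 measuring 2.05 Å at the transition state. The forecast of 2.05 Å for C3-C4 is exactly the calculated value and counts as a hit. The remaining bond is C3-C6, with C3-C6 measuring 1.54 Å at the reactant end of the path and C3-C6 measuring 1.45 Å at the transition state. The bridge is thus less symmetric than forecast, with C6 nearer to C3 than to C4.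

Distances alone leave a question open: how far has each bond changed? By bond order is meant the Wiberg bond order in the IAO basis, by charge the IAO charge, at B3LYP-D3(BJ)/def2-SVP. The computed values are a C6-C4 bond order of 0.44 at the transition state, a C3-C4 bond order of 0.34 and a C3-C6 bond order of 0.98. Measured against both ends of the path, C6-C4 has made 44% of its change in bond order, and C3-C4 has made 67% of its change in bond order. Of the bond that stayed short, C3-C6 has made -10% of its change in bond order. The forecast that two sigma bonds to C3 would weaken at once does not hold: at the transition state C3-C4 has weakened, but C3-C6 has not. The three forming and breaking bonds have made 34% of their change in bond order on average. The blind forecast that the transition state would be central does not hold: the transition state is early.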